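At the saddle point the reacting atoms form a ring of five atoms, and the reaction as drawn shows where they come from: `[N-:6]=[N+:8]=[O:5].CNC(=O)[CH:3]=[CH2:9]>>CNC(=O)[C@@H:3]1[O:5][N:8]=[N:6][CH2:9]1`. O5, N8 and N6 are the three atoms of the chain in the small molecule. C3 and C9 are the two carbons of the double bond, and C3 carries the carbonyl group.

What must change in that ring? O5-C3 forms and N6-C9 forms. C3-C9 drops to a single bond, and O5-N8 drops to a single bond as well. The step drawn here, read from left to right, is a 1,3-dipolar cycloaddition of nitrous oxide to an alkene.

Where were the structures found? The saddle point and the minima on both sides were optimised at B3LYP-D3(BJ)/def2-SVP, and each further level below is a single point on those geometries.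

How high is the saddle point there, and where do the two sides lie relative to each other? The level is B3LYP-D3(BJ)/def2-SVP in the gas phase, the energies are given in electronic energy and a barrier is counted from the separated molecules, unless something else is named. The climb from the two molecules comes out as a 22.3 kcal/mol barrier in electronic energy above the separated molecules at B3LYP-D3(BJ)/def2-SVP in the gas phase. Between the two sides of the drawn step the calculation finds a -9.7 kcal/mol reaction energy in electronic energy between the separate, relaxed molecules of the two sides at B3LYP-D3(BJ)/def2-SVP in the gas phase.

What do the same functional and another basis set give? One single point yields a 20.1 kcal/mol barrier in electronic energy above the separated molecules at B3LYP-D3(BJ)/6-31G(d)//B3LYP-D3(BJ)/def2-SVP in the gas phase. For the two sides it yields a -14.6 kcal/mol reaction energy in electronic energy between the separate, relaxed molecules of the two sides at B3LYP-D3(BJ)/6-31G(d)//B3LYP-D3(BJ)/def2-SVP in the gas phase. From B3LYP-D3(BJ)/def2-SVP to B3LYP-D3(BJ)/6-31G(d)//B3LYP-D3(BJ)/def2-SVP the barrier, counted from the separated molecules, falls by 2.2 kcal/mol; both barriers are in electronic energy in the gas phase.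

And with the third basis set? The saddle point now stands at a 25.6 kcal/mol barrier in electronic energy above the separated molecules at B3LYP-D3(BJ)/def2-TZVP//B3LYP-D3(BJ)/def2-SVP in the gas phase. The two sides are separated by a -6.0 kcal/mol reaction energy in electronic energy between the separate, relaxed molecules of the two sides at B3LYP-D3(BJ)/def2-TZVP//B3LYP-D3(BJ)/def2-SVP in the gas phase. From B3LYP-D3(BJ)/def2-SVP to B3LYP-D3(BJ)/def2-TZVP//B3LYP-D3(BJ)/def2-SVP the barrier, counted from the separated molecules, rises by 3.3 kcal/mol; both barriers are in electronic energy in the gas phase.

What happens when the functional is exchanged as well, on the same geometries? The smaller of the two names is no guide here, so each level is taken in turn. One of them delivers a 25.1 kcal/mol barrier in electronic energy above the separated molecules at M06-2X/6-31G(d)//B3LYP-D3(BJ)/def2-SVP in the gas phase. The two sides come to a -19.8 kcal/mol reaction energy in electronic energy between the separate, relaxed molecules of the two sides at M06-2X/6-31G(d)//B3LYP-D3(BJ)/def2-SVP in the gas phase. From B3LYP-D3(BJ)/def2-SVP to M06-2X/6-31G(d)//B3LYP-D3(BJ)/def2-SVP the barrier, counted from the separated molecules, rises by 2.8 kcal/mol; both barriers are in electronic energy in the gas phase.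

What remains is this second functional with the third basis set. The saddle point stands at a 30.5 kcal/mol barrier in electronic energy above the separated molecules at M06-2X/def2-TZVP//B3LYP-D3(BJ)/def2-SVP in the gas phase. For the two sides the calculation has a -12.1 kcal/mol reaction energy in electronic energy between the separate, relaxed molecules of the two sides at M06-2X/def2-TZVP//B3LYP-D3(BJ)/def2-SVP in the gas phase. From B3LYP-D3(BJ)/def2-SVP to M06-2X/def2-TZVP//B3LYP-D3(BJ)/def2-SVP the barrier, counted from the separated molecules, rises by 8.2 kcal/mol; both barriers are in electronic energy in the gas phase.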